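`O=[C:6]=[CH:5]Cl.C1CC1[CH:9]=[O:7]>>O=[C:6]1[C@H:5](Cl)[C@H:9](C2CC2)[O:7]1`

`O=[C:6]=[CH:5]Cl.CC(C)[CH:9]=[O:7]>>CC(C)[C@H:9]1[C@@H:5](Cl)[C:6](=O)[O:7]1`

Read from left to right, both reactions drawn here are of one class: each is a [2+2] cycloaddition of a ketene with a carbonyl compound to a beta-lactone.

What stays the same in the cyclopropyl member and the isopropyl member is the ketene, chloroketene, whose C5 bears chlorine and one hydrogen and is doubly bonded to C6, which carries the ketene oxygen. Its partner in each member is an aldehyde, with C9 doubly bonded to O7. The same two bonds are made in both: C5-C9 forms and C6-O7 forms. C5-C6 drops to a single bond and C9-O7 drops to a single bond; as drawn, no bond breaks. The one group changed stands on C9, an atom that gains a bond: a cyclopropyl group in the cyclopropyl member, an isopropyl group in the isopropyl member. Each group is joined to C9 through one of its own carbons. Each product is a beta-lactone with a four-membered ring. Its ring atoms are C5, C6, O7 and C9, with chlorine on C5, the carbonyl oxygen on C6 and the varied group on C9.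

All barriers here are electronic energies in the gas phase; gaps of 1.0 kcal/mol or less are left uncalled; the zero of both barriers is the separated molecules; one set of geometries, from B3LYP-D3(BJ)/def2-SVP, serves both levels.

At M06-2X/def2-TZVP, the cyclopropyl member has a barrier of 19.5 kcal/mol and the isopropyl member one of 18.0 kcal/mol; between the two lies a gap of 1.5 kcal/mol, the isopropyl member being the lower.

The barriers at ωB97M-V/def2-TZVP are 18.8 kcal/mol for the cyclopropyl member and 17.0 kcal/mol for the isopropyl member; the isopropyl member's is the lower by 1.8 kcal/mol.

Between M06-2X/def2-TZVP and ωB97M-V/def2-TZVP the two barriers move by -0.7 kcal/mol (the cyclopropyl member) and -1.0 kcal/mol (the isopropyl member); the isopropyl member's barrier less the cyclopropyl member's makes a gap of -1.5 kcal/mol before the change and of -1.8 kcal/mol after, a move of 0.3 kcal/mol.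

Among 461 counted pairs that 357 reactions of the class form, a single barrier moves by a median of 1.0 kcal/mol, the gap of a pair by a median of 0.2 kcal/mol, signs left aside; eight of ten gaps stay within 0.6 kcal/mol; counted over the 335 pairs whose gap is called at M06-2X/def2-TZVP: the same order at ωB97M-V/def2-TZVP in 322, the other order in none, too close to call in 13; this pair is one of those counted.

If a further pair of this class is in question, the gap at M06-2X/def2-TZVP stands for the gap at ωB97M-V/def2-TZVP, give or take 0.6 kcal/mol in eight cases of ten; a barrier by itself moves by 1.0 kcal/mol in the median, at least twice as far as a gap (0.2 kcal/mol); these numbers are on the change of level alone, not on how true either level is.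

This pair's own move of the gap, 0.3 kcal/mol, lies within the 0.6 kcal/mol that covers eight cases of ten; the order of the two holds, with the isopropyl member the lower at M06-2X/def2-TZVP as at ωB97M-V/def2-TZVP.

How often such an estimate holds was counted on some computed cases of the class; for further cases it may hold less often.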